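`C=[C:8]1C(=O)[NH:7][C:1]1=[CH2:2]`

Bonds to make and break, C8-C2 and C1-C8, in this step: `C=[C:8]1C(=O)[NH:7][C:1]1=[CH2:2]>>C=[C:8]1C(=O)[NH+:7]=[C-:1][CH2:2]1`. By its class are meant the steps of two public data sets, computed anew, that share its pattern of bonds formed, broken and changed in order between the same elements.

The reactant, `[CH2:2]=[C:1]1[NH:7]C(=O)[C:8]1=C`, is a four-membered lactam. Its ring runs from C1 to N7, on to the carbonyl carbon, on to C8, and back to C1. N7 carries one hydrogen and sits between C1 and the carbonyl carbon. Each of the two remaining ring carbons bears an exocyclic methylene: C1 holds the methylene carbon C2 on a double bond, and C8 holds an unlabelled methylene carbon on a double bond. The two methylene groups therefore stand on neighbouring ring carbons, and the ring bond between those carbons is C1-C8.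

C1-C8 breaks and C8-C2 forms, and C2 is the atom bonded to C1, so C8 changes partner between two atoms that stay joined. N7-C1 rises to a double bond, and C1-C2 drops to a single bond. C8 keeps the carbonyl carbon and its own methylene group, and the carbonyl group stays as drawn. N7 keeps its hydrogen, and C2 keeps both of its hydrogens.

The product, `C=[C:8]1[CH2:2][C-:1]=[NH+:7]C1=O`, has a new five-membered ring of C8, the carbonyl carbon, N7, C1 and C2. In that ring C2 is a methylene carbon, N7 bears a formal positive charge, and C1 bears a formal negative charge and has just two neighbours, N7 and C2. The reactant as drawn holds no formal charges.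

At the saddle point, three of the four labelled atoms form a ring, and a bond that changes lies outside it.

Electronic energies in the gas phase, barriers from the minimum at the reactant end of the path; both levels on geometries from B3LYP-D3(BJ)/def2-SVP. From B3LYP/def2-SVP to B3LYP-D3(BJ)/def2-SVP this step's barrier goes from 79.3 kcal/mol to 79.0 kcal/mol: by -0.3 kcal/mol. Of its class 116 steps are computed alike: for them that move has a median of -0.1 kcal/mol, and eight of ten lie between -0.6 kcal/mol and +0.3 kcal/mol: this step lies inside that span. Between B3LYP/def2-SVP and B3LYP-D3(BJ)/def2-SVP the class's median move is small, -0.1 kcal/mol: on a next step of this class computed alike it is the allowance that counts: 0.5 kcal/mol around the barrier at B3LYP/def2-SVP with the median added, as in eight of ten or more of these steps. For this step too the sum came within the allowance: 79.2 kcal/mol, 0.2 kcal/mol from its barrier at B3LYP-D3(BJ)/def2-SVP; with nothing added the two barriers lie 0.3 kcal/mol apart; this step is one of the 116 steps counted.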